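`C/[N:7]=[N+:1](\C)[N-:5]c1c(F)c(F)c(F)c(F)c1F.FC(F)(F)[C:3]#[CH:8]`

Five atoms make up the ring in which the bonds change: N7, N1 and N5 of the three-nitrogen chain, and C3 and C8 of the alkyne `[CH:8]#[C:3]C(F)(F)F`. Each end of the chain reaches for one alkyne carbon. N7, which bears a methyl group, bonds to C3, the carbon that carries the trifluoromethyl group. N5 bonds to C8, the alkyne carbon with the hydrogen. Those are the two bonds that form. In the drawn structures, N7-N1 starts as a double bond and drops to a single bond, while C3-C8 goes from a triple bond in the alkyne to a double bond in the product.

The two reactions differ in one group. One member has a pentafluorophenyl group on N5, `C/[N:7]=[N+:1](\C)[N-:5]c1c(F)c(F)c(F)c(F)c1F`; the other has a phenyl group there, `C/N=[N+](\C)[N-]c1ccccc1`. The methyl groups and the alkyne stay the same. The varied group therefore sits directly on a reacting atom, one that takes on a new bond.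

A chemist swapping these two rings has several questions. How high is the barrier with each group? What happens at N5-C8, the bond on the substituted nitrogen, and at N7-C3 on the opposite side of the ring? How evenly do the two new bonds form, and where does each step end?

Energies are given in electronic energy at ωB97M-V/def2-TZVP//B3LYP-D3(BJ)/def2-SVP in the gas phase, unless something else is named, and a barrier is counted from the separated molecules. Going from the phenyl member to the pentafluorophenyl member raises the barrier in electronic energy above the separated molecules at ωB97M-V/def2-TZVP//B3LYP-D3(BJ)/def2-SVP in the gas phase by 1.4 kcal/mol, from 10.4 kcal/mol to 11.8 kcal/mol.

The next place to look is the transition state of each member. By bond order is meant the Wiberg bond order in the IAO basis, by charge the IAO charge, at B3LYP-D3(BJ)/def2-SVP. The transition state is early in both members. Now take N5-C8 beside its partner N7-C3. N7-C3 and N5-C8 are about equally far along at the transition state of the phenyl member. A single number describes how evenly the bonds change in each member: the synchronicity at the transition state of the phenyl member, 0.99, is larger than that at the transition state of the pentafluorophenyl member, 0.91.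

Several readings can be set side by side at once. The two members are about the same in the mean share of their change in bond order that the two forming bonds have made, the charge on N5, the charge on C3 and the charge on C8, all at the transition state. At the methyl-bearing end of the chain, the calculation has -0.19 e on N7 at the transition state of the pentafluorophenyl member beside -0.21 e on N7 at the transition state of the phenyl member.

Where does each step end? The reaction energy in electronic energy between the separate, relaxed molecules of the two sides at ωB97M-V/def2-TZVP//B3LYP-D3(BJ)/def2-SVP in the gas phase for the pentafluorophenyl member, -57.3 kcal/mol, is higher than that for the phenyl member, -64.0 kcal/mol.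

One further pair of barriers can stand beside the gap given earlier. The barrier in electronic energy above the separated molecules at B3LYP-D3(BJ)/def2-SVP in the gas phase for the phenyl member, 6.7 kcal/mol, is higher than that for the pentafluorophenyl member, 5.1 kcal/mol.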